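The bonds to be made and broken are read from the labels of `CC(C)/[CH:3]=[S+:1]/[O-:6].c1cc([C:2]#[CH:8])ccn1>>CC(C)[C@H:3]1[S:1][O:6][CH:8]=[C:2]1c1ccncc1`. Two bonds form, C3-C2 and O6-C8, and no bond breaks outright: C3-S1 drops to a single bond and C2-C8 drops to a double bond. S1 and O6 are bonded on both sides of the arrow. On the left stands `CC(C)/[CH:3]=[S+:1]/[O-:6]`, in which C3 carries one hydrogen and an isopropyl group and is doubly bonded to S1, and S1 bears O6; as drawn, S1 has a formal positive charge and O6 a formal negative charge. The partner `[CH:8]#[C:2]c1ccncc1` is an alkyne: C8 is its terminal carbon, with one hydrogen, and C2 is joined to the carbon of a six-membered nitrogen ring that lies opposite the ring nitrogen. The chain C3, S1, O6 offers two ends, C3 and O6, and the alkyne offers two ends, C2 and C8. Two pairings can be drawn: C3 with C2 and O6 with C8, or C3 with C8 and O6 with C2. The product `CC(C)[C@H:3]1[S:1][O:6][CH:8]=[C:2]1c1ccncc1` has the pairing C3 with C2 and O6 with C8. The six-membered nitrogen ring therefore stands on the ring carbon next to C3, and C8, with its hydrogen, lies next to O6. Round the five-membered ring of the product the atoms run C3, S1, O6, C8, C2, and back to C3. In the product C3 has four different neighbours: hydrogen, the isopropyl group, S1 and C2. It is a stereocentre. No hydrogen moves: C3 and C8 keep theirs. The formal charges on S1 and O6 are gone as drawn, and the product is a neutral ring. At the transition state of this step the reacting atoms form a ring of five atoms: C3, S1, O6, C8 and C2.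

Each number in a solvent rests on single points at the gas-phase geometries, in electronic energy at B3LYP-D3(BJ)/def2-SVP, and is set against the gas phase; the barrier is counted from the complex of the two partners; up to 0.5 kcal/mol counts as about the same. For this step the calculation gives a barrier of 16.7 kcal/mol in the gas phase. Acetonitrile raises the barrier by 1.4 kcal/mol in the conductor-like model and raises it by 0.9 kcal/mol in SMD. Toluene raises the barrier by 0.7 kcal/mol in the conductor-like model and raises it by 0.3 kcal/mol in SMD: the second counts as about the same as in the gas phase. In the conductor-like model the barrier comes out 0.7 kcal/mol higher in acetonitrile than in toluene. The charges are IAO charges. The labelled atoms are C3, S1 and O6 of the left-hand partner and C2 and C8 of the alkyne, and at them C3-C2 and O6-C8 form, C3-S1 drops to a single bond and C2-C8 drops to a double bond. Signs aside, the labelled atoms bear 0.48 e less charge at the transition state than at the reactant end of the path. Of every 100 steps computed alike whose labelled atoms bear over 0.10 e less charge, signs aside, at the transition state, acetonitrile in the conductor-like model lowers the barrier in 30, leaves it about the same in 35 and raises it in 35: this step is one of the 35 with the higher barrier; in SMD acetonitrile raises this step's barrier. A basis as small as def2-SVP describes oxidised sulfur poorly. For steps of this kind the more reliable ωB97M-V/def2-TZVP puts the gas-phase barrier about 7 kcal/mol higher than B3LYP-D3(BJ)/def2-SVP does, which would make it about 24 kcal/mol for this step.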